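`COc1ccc(-c2nc3cc([C:4](C)=[O:2])c[nH]c-3n2)c(OC)c1.[MnH:6]<-1<-2(<-[C-]#[O+])(<-[P:7](C)(CC[NH:3]2CC[P:8]1(C)C)C)<-[C-]#[O+]`

The organic partner is a methyl ketone: its carbonyl carbon C4 carries O2 and sits on the pyridine ring of an imidazopyridine, whose imidazole ring bears a dimethoxyphenyl group. It meets a manganese hydride in the step `COc1ccc(-c2nc3cc([C:4](C)=[O:2])c[nH]c-3n2)c(OC)c1.[MnH:6]<-1<-2(<-[C-]#[O+])(<-[P:7](C)(CC[NH:3]2CC[P:8]1(C)C)C)<-[C-]#[O+]>>COc1ccc(-c2nc3cc([C@@H:4](C)[O-:2])c[nH]c-3n2)c(OC)c1.[Mn+:6]<-1<-2(<-[C-]#[O+])(<-[C-]#[O+])<-[P:8](C)(CC[NH:3]1CC[P:7]2(C)C)C`. Geometries and energies were produced by OrbMol v2, which is a neural network potential. At the start the two drawn molecules form a single complex. The change drawn is a hydride transfer from manganese to a carbonyl carbon, which gives an ion pair. At the start Mn6 holds two carbon monoxide ligands and an amine pincer with two dimethylphosphino arms. Ethylene bridges join N3 to P7 and to P8, and N3 carries H3. In the drawing an arrow marks a bond for which the ligand gives both electrons, and N3, P7, P8 and the carbon monoxide carbons all sit on Mn6 in this way, while H6 is the hydride on the metal. All three points were treated as singlets.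

The atoms to follow are H6, the carbonyl pair C4 and O2, and the amine hydrogen H3. By the drawing, C4-H6 forms while Mn6-H6 breaks. After the step, C4 carries O2, the former H6, the methyl group and the ring, O2 bears the negative charge, and the manganese centre bears the positive charge. Does H6 part from the metal entirely? The drawing leaves it out, but at the end H6 is still held by Mn6 as well. What becomes of the amine hydrogen? H3 stays on N3, and at the end it holds O2 in an ion pair, and its own move was not followed. Bond lengths at the start and the end are left out, as too few were checked.

How far has the hydride travelled at the saddle point? C4-H6 is 1.67 Å in the transition state, and Mn6-H6 is 1.71 Å at the saddle. Has the carbonyl oxygen already met the amine hydrogen? At the transition state O2···H3 stands at 1.77 Å, and N3-H3 is 1.03 Å in the transition state. O2-C4 is 1.25 Å in the transition state. The pincer stays on the metal: Mn6-N3 comes to 2.13 Å in the transition state, and at the saddle point Mn6-P7 reads 2.24 Å. Mn6-P8 is 2.27 Å at the saddle.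

What does the transfer cost, and where does it end? OrbMol v2 approximates ωB97M-V/def2-TZVPD; a small network trained at that level on similar steps corrected its electronic energies. Zero-point energy is left out of the electronic energies, while a hydrogen moves in this step. Barriers are counted from the first minimum, in gas-phase electronic energy. The transfer requires a climb of 8.3 kcal/mol to the saddle point. The start is one located arrangement of the partners, in one conformer, which need not be the lowest. Counted from the start, the final form is 3.4 kcal/mol higher.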